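Look at the two dienes on the board, `[CH2:1]=[CH:5][C:4](=[CH2:3])Br` and `[CH2:1]=[CH:5][C:4](=[CH2:3])C`, and at their common partner, the unsaturated lactone `O=C1[CH:7]=[CH:2]CO1`. Which groups sit on the reacting atoms? C1 and C3 are the methylene ends of the diene and carry no substituent. In the lactone, C7 stands next to the carbonyl carbon, and C2 stands next to the ring carbon that bears the oxygen. The one change between the members is the group on C4: bromo in one, methyl in the other. Where is that relative to the action? C4 forms no new bond, but it is the direct neighbour of C3, which does. The two new bonds are C1-C7 and C3-C2, and a six-membered carbon ring closes. C5-C4 rises to a double bond. C1-C5 drops to a single bond, and so do C4-C3 and C7-C2.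

What would you expect the group to do from there? The forecaster reasoned that the electronic push of the group on the diene should be what counts at C4. It expected the methyl group to raise the occupied frontier orbital of the diene and to tighten the match with the lactone alkene. It expected bromine to pull electron density away inductively and to give only weak lone-pair donation back. That should leave the bromo diene less nucleophilic than the methyl diene. The forecaster concluded that the methyl member would have the lower barrier, and it guessed a size for the gap.

The level is ωB97M-V/def2-TZVP//B3LYP-D3(BJ)/def2-SVP in the gas phase and the energies are given in electronic energy, unless something else is named; a barrier is counted from the separated molecules. The blind forecast that the methyl member would have the lower barrier does not hold: the barrier in electronic energy above the separated molecules at ωB97M-V/def2-TZVP//B3LYP-D3(BJ)/def2-SVP in the gas phase for the bromo member, 20.2 kcal/mol, is lower than that for the methyl member, 21.3 kcal/mol. As for the size of the gap, the blind forecast of 1.5 kcal/mol for the gap by which the methyl member would lie below the other, both barriers taken in electronic energy above the separated molecules at ωB97M-V/def2-TZVP//B3LYP-D3(BJ)/def2-SVP in the gas phase, came out 2.6 kcal/mol too large. Put as a difference, the barrier in electronic energy above the separated molecules at ωB97M-V/def2-TZVP//B3LYP-D3(BJ)/def2-SVP in the gas phase of the bromo member lies 1.1 kcal/mol below that of the methyl member.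

Now go to the transition states, where in both members the reacting atoms form a ring of six atoms, exo. You need one convention here: by bond order is meant the Wiberg bond order in the IAO basis, by charge the IAO charge, at B3LYP-D3(BJ)/def2-SVP. The transition state is early in both members. Start at C3, the neighbour of the group, and read C3-C2 beside C1-C7. C3-C2 at the transition state of the bromo member, 2.16 Å, is shorter than C1-C7, 2.36 Å, and C3-C2 at the transition state of the methyl member, 2.16 Å, is shorter than C1-C7, 2.34 Å. And how do the two members compare, atom by atom? The two members are about the same in the C1-C7 distance, the C3-C2 distance, the charge on C1, the charge on C3, the charge on C7 and the charge on C2, all at the transition state.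

Where does the step end? The reaction energy in electronic energy between the separate, relaxed molecules of the two sides at ωB97M-V/def2-TZVP//B3LYP-D3(BJ)/def2-SVP in the gas phase for the methyl member, -44.2 kcal/mol, and that for the bromo member, -44.9 kcal/mol, are about the same. One further pair of barriers remains for you to read. The barrier in electronic energy above the separated molecules at B3LYP-D3(BJ)/def2-SVP in the gas phase for the methyl member, 14.7 kcal/mol, and that for the bromo member, 13.7 kcal/mol, are about the same.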